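The bonds that change can be read off the labelled reaction: `C[C:1]1=[C:2](O)[C:6](=[O:9])[CH2:5]N1>>C[C:1]1([C:2](O)=[C:6]=[O:9])N[CH2:5]1`.

On the left stands a five-membered ring. It holds a nitrogen, the methyl-bearing carbon C1, the hydroxyl-bearing carbon C2, the carbonyl carbon C6 with its oxygen O9, and the methylene carbon C5, which is joined to the nitrogen. On the right the nitrogen, C1 and C5 make a three-membered ring, and C1 carries a side chain made of C2, C6 and O9. C5-C6 breaks and C5-C1 forms. C2-C1 drops to a single bond, and C2-C6 rises to a double bond. The methylene group thus leaves the carbonyl carbon and attaches to the carbon at the other side of the nitrogen, while C6 is left with two neighbours, C2 and O9.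

At the transition state C5, C6, C2 and C1 form a ring of four atoms, and O9 lies outside it, bound to C6.

What charge does each labelled atom carry at the two ends of the path and at the transition state?

The IAO charges on the labelled atoms, at B3LYP-D3(BJ)/def2-SVP, in e, each at the reactant end of the path, at the transition state and at the product end: C5 -0.19, -0.27, -0.17; C6 0.31, 0.36, 0.38; C2 0.07, 0.00, 0.00; C1 0.11, 0.19, 0.11; O9 -0.46, -0.32, -0.27.

Which atom changes by the greatest amount on the way up? The calculation finds that among the labelled atoms O9 has become more positive by 0.14 e on the way to the transition state, more than any other. O9 is the carbonyl oxygen of the starting ring and the terminal oxygen of the side chain in the product; its only neighbour is C6.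

How is the change in charge spread along the path? Here most of the shift in charge on the labelled atoms is done by the transition state.

How do the orders of the five bonds run through the same three places?

Reactant end of the path, transition state, product end: in that order, the Wiberg orders (IAO basis, at B3LYP-D3(BJ)/def2-SVP) of the bonds that change: C5-C1 0.00, 0.51, 0.97; C5-C6 0.95, 0.24, 0.00; C2-C6 1.11, 1.49, 1.64; C6-O9 1.72, 1.95, 2.05; C2-C1 1.51, 1.11, 0.96.

Two of these bonds belong to the methylene carbon C5, one to the carbonyl carbon it leaves and one to the methyl-bearing carbon it joins. How far has each come at the transition state? In the computed bond orders, of the bonds that form or break, C5-C6, which breaks, has come furthest at the transition state, 75% of its change in bond order, and C5-C1, which forms, least, 53%.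

How evenly do these two bonds share their progress? By the same bond orders, the synchronicity at the transition state is 0.83: it is counted only over the bonds that form or break (C5-C1 and C5-C6), not over those that only change their order, and 1 would mean that all of them have gone through the same share of their change in bond order.

How high is the climb for this ring contraction? The computed path has a barrier in electronic energy above the minimum at the reactant end of the path at ωB97M-V/def2-TZVP//B3LYP-D3(BJ)/def2-SVP in the gas phase that comes to 89.3 kcal/mol.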